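Two structures set the question: `Clc1cccc(/[N:9]=[CH:1]/[CH:8]=[CH:3]\[CH3:4])c1>>Clc1cccc([NH:9]/[CH:1]=[CH:8]\[CH:3]=[CH2:4])c1`. The forecaster reasoned that the hydrogen H4 on the methyl carbon C4 would have to cross the chain C4-C3-C8-C1-N9 to reach the imine nitrogen N9. As drawn, from left to right, this step is a [1,5] sigmatropic shift of hydrogen from a methyl group, cis to the imine carbon and facing the lone pair of nitrogen, to the nitrogen of a 1-azadiene, giving a dienamine. The drawing fixes the bookkeeping. H4-C4 breaks and H4-N9 forms. C1-N9 drops to a single bond, and C3-C8 drops to a single bond as well. C4-C3 rises to a double bond, and C8-C1 rises to a double bond. The chlorine stands on the aryl ring attached to N9 and takes no part in the drawn changes.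

The forecaster reasoned that the cis arrangement around C3-C8 would already keep C4 on the side of the nitrogen, so the shape needed for the shift should be easy to reach. The forecaster argued that a carbon-hydrogen bond would be breaking while the new bond to nitrogen had formed only in part at the saddle point. Nitrogen at the end of the chain was thought to help in comparison with an all-carbon chain, because its lone pair and its greater electronegativity should stabilise the partly transferred hydrogen. The aryl group on nitrogen was expected to spread the developing charge. The chlorine was thought to make the nitrogen slightly less basic and to add marginally to the barrier. The forecaster concluded that these effects could be folded into one figure for the barrier. Reactant and product were expected to lie close in energy, since both should be fully conjugated. The forecaster inferred that the transition state should be central, with H4 about midway between C4 and N9. Both bonds to H4 should be stretched well beyond their equilibrium lengths, and the forecaster pictured the bond to carbon as the longer of the two.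

The height of the climb is the next question. Unless the sentence names something else, read every energy as electronic energy at M06-2X/def2-TZVP on geometries from B3LYP-D3(BJ)/def2-SVP in the gas phase and every barrier as measured from the reactant at its lowest located minimum. For the passage of H4 from C4 to N9, the calculation gives a barrier that comes to 30.2 kcal/mol above the reactant at its lowest located minimum, in electronic energy at M06-2X/def2-TZVP//B3LYP-D3(BJ)/def2-SVP in the gas phase. The blind forecast of 30.0 kcal/mol for the barrier in electronic energy above the reactant at its lowest located minimum at M06-2X/def2-TZVP//B3LYP-D3(BJ)/def2-SVP in the gas phase turned out 0.2 kcal/mol too low, which counts as a hit. The step as a whole has a 1.1 kcal/mol reaction energy between the reactant and the product, each at its lowest located minimum, in electronic energy at M06-2X/def2-TZVP//B3LYP-D3(BJ)/def2-SVP in the gas phase.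

The two bonds to the moving hydrogen come now, the breaking one to begin with. The optimised structures have H4-C4 measuring 1.10 Å at the reactant end of the path and H4-C4 measuring 1.39 Å at the transition state. The forecast of 1.40 Å for H4-C4 turned out 0.01 Å too long, which counts as a hit. On the nitrogen side, the path ends with H4-N9 measuring 1.01 Å at the product end of the path, and its saddle point has H4-N9 measuring 1.34 Å at the transition state. The forecast of 1.35 Å for H4-N9 turned out 0.01 Å too long, which counts as a hit.

Lengths are one measure of these bonds, and bond orders are another. Charges are IAO charges and bond orders are Wiberg bond orders in the IAO basis, at B3LYP-D3(BJ)/def2-SVP. The computed structure has H4-C4 with a bond order of 0.45 at the transition state and H4-N9 with a bond order of 0.43. What does the chain between C4 and N9 look like at the same point? The calculation shows C4-C3 with a bond order of 1.36 and C8-C1 with a bond order of 1.36. Beside these stand C3-C8 with a bond order of 1.47 and C1-N9 with a bond order of 1.49.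

How do the charges sit on the three atoms at the heart of the shift? The moving atom has 0.16 e on H4 at the reactant end of the path and 0.21 e on H4 at the transition state. The carbon it leaves has -0.39 e on C4 at the reactant end of the path and -0.45 e on C4 at the transition state. The nitrogen it reaches has -0.27 e on N9 at the reactant end of the path and -0.24 e on N9 at the transition state.

The motion across the saddle point remains to be described. The transition state has a single imaginary frequency of 1839i cm-1. Of the stretching of the two forming and breaking bonds in the imaginary mode, H4-N9 makes up 53%. Along the path the bonds change in one stage. How far have the bonds come at the saddle point? H4-C4 has made 52% of its change in bond order at the transition state, and H4-N9 has made 49% of its change in bond order. The two forming and breaking bonds have made 50% of their change in bond order on average. H4-C4 and H4-N9 are about equally far along at the transition state. On the place of the transition state along the path, the blind forecast that the transition state would be central holds: the transition state is central.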